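Question: how does `COC([CH2:9][CH2:6][N+:2](C)(C)[O-:4])OC` come apart into `C=CC(OC)OC` and `CN(C)O`, and what does the path between them look like?

Answer: H9-O4 has to form, while H9-C9 and C6-N2 have to break, and C9-C6 rises to a double bond. With its labels the reactant is `COC(OC)[CH2:9][CH2:6][N+:2](C)(C)[O-:4]`. N2 carries a formal positive charge, two methyl groups, C6 and O4, and O4 carries a formal negative charge. C6 is a methylene group joined to N2 and to C9. C9 carries H9, a second hydrogen and the carbon that holds the two methoxy groups. The same molecule thus holds both H9 and O4: H9 leaves C9 and ends up on O4, which stays on N2. C6 parts from N2 and stays on C9. One product is `COC(OC)[CH:9]=[CH2:6]`, with C9 and C6 doubly bonded and the two methoxy groups on the neighbouring carbon. The other is `C[N:2](C)[OH:4]`, in which O4 carries the former H9 and N2 is neutral.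

To follow these bonds, note that by bond order is meant the Wiberg bond order in the IAO basis. What is open can be put as questions. Where on the path does the transition state lie? How high is the barrier? Do H9-C9 and H9-O4 change together or one after the other?

What follows is electronic energy at B3LYP-D3(BJ)/def2-SVP in the gas phase wherever nothing else is named, with each barrier counted from the minimum at the reactant end of the path. Along the computed path the atoms to watch are H9, O4, C9, C6 and N2, and at 1% of the stretch of the path in which the bonds change the electronic energy at B3LYP-D3(BJ)/def2-SVP in the gas phase is 3.5 kcal/mol above the minimum at the reactant end of the path, with H9-O4 at 1.89 Å (bond order 0.07), H9-C9 at 1.11 Å (0.86), C6-N2 at 1.60 Å (0.83).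

The next place to look is the saddle point, beginning with where it lies. The transition state comes at 37% of the stretch of the path in which the bonds change, and judged by how far the bond changes have come, the transition state is central. In the optimised saddle-point structure, at 37% of the stretch of the path in which the bonds change the electronic energy at B3LYP-D3(BJ)/def2-SVP in the gas phase is 14.9 kcal/mol above the minimum at the reactant end of the path, with H9-O4 at 1.24 Å (bond order 0.44), H9-C9 at 1.37 Å (0.43), C6-N2 at 2.00 Å (0.45).

The climb to this saddle point comes out as a barrier of 14.9 kcal/mol in electronic energy above the minimum at the reactant end of the path at B3LYP-D3(BJ)/def2-SVP in the gas phase. Beside it stands a barrier of 23.0 kcal/mol in electronic energy above the minimum at the reactant end of the path at ωB97M-V/def2-TZVP//B3LYP-D3(BJ)/def2-SVP in the gas phase.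

What is left of H9-C9 and C6-N2 at the far end of the stretch? At the product end, at 99% of the stretch of the path in which the bonds change the electronic energy at B3LYP-D3(BJ)/def2-SVP in the gas phase is 3.0 kcal/mol above the minimum at the reactant end of the path, with H9-O4 at 0.98 Å (bond order 0.81), H9-C9 at 2.05 Å (0.05), C6-N2 at 2.54 Å (0.08).

That leaves the bonds taken one at a time. H9-C9 is half changed at 37% of the stretch of the path in which the bonds change, H9-O4 is half changed at 37% of that stretch, and C6-N2 is half changed at 38% of that stretch. At the transition state, H9-O4, H9-C9 and C6-N2 are about equally far along. The shape of the whole route comes next: the path has a single stage. For the two bonds at H9, along the path H9-C9 and H9-O4 change together.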